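`c1cncc(-[c:8]2[cH:5][cH:2]c[c:12]([O:6][CH2:4][CH:11]=[CH2:10])[cH:7]2)c1`

C7-C10 is the bond that has to form in this step, and O6-C4 is the bond that has to break. The reactant `[CH2:10]=[CH:11][CH2:4][O:6][c:12]1c[cH:2][cH:5][c:8](-c2cccnc2)[cH:7]1` carries an allyl group on O6, with C4 as the methylene end bound to oxygen, C11 as the middle carbon and C10 as the terminal alkene carbon. The ring carbon C12 bears O6, and C7 stands between C12 and C8, the carbon that carries the pyridine ring. C12-O6 rises to a double bond, and so does C4-C11, while C11-C10 drops to a single bond. In the benzene ring, C7-C12, C8-C7 and C2-C5 each drop to a single bond, and C5-C8 rises to a double bond. The product `[CH2:4]=[CH:11][CH2:10][C@H:7]1[C:12](=[O:6])C=[CH:2][CH:5]=[C:8]1c1cccnc1` is a ring ketone in which C7 holds a hydrogen and the allyl group, attached through C10.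

At the saddle point the six atoms C7, C10, C11, C4, O6 and C12 form a ring in a chair shape, and a bond that changes lies outside that ring. This saddle point and the minima on both sides were optimised at B3LYP-D3(BJ)/def2-SVP. The levels B3LYP/6-31G(d) and M06-2X/6-31G(d) are single points on those geometries. How high is the barrier at each of the three levels? How far apart do the numbers lie?

The level is B3LYP-D3(BJ)/def2-SVP in the gas phase and the energies are given in electronic energy, unless something else is named; a barrier is counted from the reactant at its lowest located minimum. Two shifts come first, each counted from the level of the geometry. Going from B3LYP-D3(BJ)/def2-SVP to B3LYP/6-31G(d)//B3LYP-D3(BJ)/def2-SVP, in electronic energy in the gas phase, raises the barrier, counted from the reactant at its lowest located minimum, by 2.1 kcal/mol. The second single-point level has the other functional on that basis set. Going from B3LYP-D3(BJ)/def2-SVP to M06-2X/6-31G(d)//B3LYP-D3(BJ)/def2-SVP, in electronic energy in the gas phase, raises the barrier, counted from the reactant at its lowest located minimum, by 7.6 kcal/mol. The barriers themselves now stand in the same order of levels. On the geometries optimised at B3LYP-D3(BJ)/def2-SVP, the saddle point's and those of the minima on both sides, the barrier in electronic energy above the reactant at its lowest located minimum in the gas phase comes to 33.4 kcal/mol at B3LYP-D3(BJ)/def2-SVP, 35.5 kcal/mol at B3LYP/6-31G(d) and 41.0 kcal/mol at M06-2X/6-31G(d).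

The remaining quantity is the energy between the two sides of the step. The path from reactant to product comes with a 9.1 kcal/mol reaction energy in electronic energy between the separate, relaxed molecules of the two sides at B3LYP-D3(BJ)/def2-SVP in the gas phase. Next stands an 11.6 kcal/mol reaction energy in electronic energy between the separate, relaxed molecules of the two sides at B3LYP/6-31G(d)//B3LYP-D3(BJ)/def2-SVP in the gas phase. Third comes an 11.4 kcal/mol reaction energy in electronic energy between the separate, relaxed molecules of the two sides at M06-2X/6-31G(d)//B3LYP-D3(BJ)/def2-SVP in the gas phase.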